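The question is how high the barrier of the step `CC[S+:5]([CH2:8][CH3:7])[CH-:2]c1ccoc1>>[CH2:7]=[CH2:8].CC[S:5][CH2:2]c1ccoc1` stands in two kinds of calculation, and what a next step of its class can take from that. In `CC[S+:5]([CH-:2]c1ccoc1)[CH2:8][CH3:7]`, sulfur S5 bears the positive charge and three carbon substituents: two ethyl groups and the ylide carbon C2. One ethyl group carries the labels, with its methylene carbon C8 on S5 and its methyl carbon C7 holding H7. C2 bears the negative charge, one hydrogen and a furan ring, attached through a ring carbon that has no bond to the ring oxygen. As drawn, from left to right, this step is an alpha',beta elimination of a free sulfonium ylide over five centres, the ylide carbon taking the beta hydrogen, giving an alkene and a sulfide. In the reactant, C2 and C7 are linked through S5 and C8. The H7-C7 bond breaks, the C8-S5 bond breaks, and the new H7-C2 bond forms. The C7-C8 bond rises to a double bond. The products are ethene, `[CH2:7]=[CH2:8]`, in which C7 and C8 each bear two hydrogens, and the neutral sulfide `CC[S:5][CH2:2]c1ccoc1`, in which C2 is a methylene carbon holding the former H7, and S5 bears two carbon substituents. On geometries from B3LYP-D3(BJ)/def2-SVP throughout: electronic energies in the gas phase, with barriers from the reactant at its lowest located minimum. This step's barrier is 14.9 kcal/mol at B3LYP-D3(BJ)/def2-SVP and 18.6 kcal/mol at B3LYP-D3(BJ)/def2-TZVP: it moves by +3.7 kcal/mol. Eight of ten of the 62 steps of its class computed alike show a move between +3.1 kcal/mol and +4.0 kcal/mol, with a median of +3.5 kcal/mol: this step lies inside that span. What carries over to a next step computed alike is the barrier at B3LYP-D3(BJ)/def2-SVP plus the class's median, with an allowance of 0.5 kcal/mol, as an estimate of the barrier at B3LYP-D3(BJ)/def2-TZVP: among the steps counted the allowance covered eight of ten or more. If nothing is added, this step's barrier at B3LYP-D3(BJ)/def2-SVP is 3.7 kcal/mol off the one at B3LYP-D3(BJ)/def2-TZVP; with the median added the sum reads 18.4 kcal/mol and misses by 0.2 kcal/mol: within the allowance. The 62 steps counted do not include this step.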